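On the alkene `CO/[CH:9]=[CH:7]/C=O`, C9 carries a methoxy group and one hydrogen, and C7 carries a formyl group and one hydrogen. These two groups stand on opposite sides of the double bond between the two carbons, in the (E) arrangement, and the molecule is an enal with its methoxy group on the beta carbon. The other reactant, formonitrile oxide `[CH:1]#[N+:8][O-:4]`, is an unbranched chain of three heavy atoms. C1 bears a single hydrogen and no other substituent and is triply bonded to N8, which has a formal positive charge; N8 is singly bonded to O4, which has a formal negative charge. Neither reactant contains a ring. In the reaction, the chain ends attach to the two alkene carbons: C1-C9 forms between the hydrogen-bearing carbon and the methoxy-bearing carbon, and O4-C7 forms between the oxygen end and the formyl-bearing carbon. C9-C7 drops to a single bond, and C1-N8 drops to a double bond. No bond breaks as drawn, and the formal charges are absent from the product. The product `CO[C@@H:9]1[CH:1]=[N:8][O:4][C@H:7]1C=O` is a dihydroisoxazole, with a five-membered ring of one oxygen, one nitrogen and three carbons. Going round this ring, the atoms run O4, N8, C1, C9, C7 and back to O4. C1 keeps its hydrogen. The methoxy group stays on C9, now the ring carbon next to C1, and the formyl group stays on C7, now the ring carbon next to O4. Both groups lie outside the ring, and the carbon-oxygen double bond of the formyl group is drawn unchanged. C9 and C7 are stereocentres in the product, each bearing one hydrogen. 40 reactions that we have computed ourselves make up a card of this reaction's class: each, as drawn, a 1,3-dipolar cycloaddition of a nitrile oxide to an alkene, each with a path that joins its two ends; all of them pair a nitrile oxide with an (E)-1,2-disubstituted alkene, come from parent structures in which the group on the nitrile oxide's carbon and the (E) group on the beta carbon of the enal are varied, and have 9 to 11 non-hydrogen atoms in all. Energies are electronic energies at ωB97M-V/def2-TZVP//B3LYP-D3(BJ)/def2-SVP in the gas phase; a barrier counts from the separated molecules. On the card the middle eight tenths of the barriers run from 8.7 kcal/mol to 16.8 kcal/mol, around a median of 11.9 kcal/mol. With each member left out in turn, the median of the others misses its barrier by 2.6 kcal/mol on the mean and comes within two kcal/mol for 45% of them. Made without this reaction, the estimate is 11.8 kcal/mol. Computed for this reaction itself, the barrier is 19.2 kcal/mol. Against the card's middle eight tenths this barrier lies over the span's upper end. The estimate missed by 7.4 kcal/mol, too low; that is larger than the card's mean error of 2.6 kcal/mol. At the saddle point, C1-C9: between 2.07 Å and 2.26 Å in eight of ten of the card's reactions, 2.17 Å by the card's estimate, 2.02 Å in the calculation; O4-C7: between 2.21 Å and 2.47 Å in eight of ten of the card's reactions, 2.35 Å by the card's estimate, 2.40 Å in the calculation. Judged by how far the bond changes have come, the transition state is early.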